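Question: in the step `CN(C)C(N)[CH:8](O)[OH:3]>>CN(C)C(N)[C:8](O)=[O:3].[H][H]`, which bonds change between which atoms, and what correction and margin apply to its barrier?

The bonds change in a ring of four atoms at the saddle point: H8, C8, O3 and H3. In this step, as in every member of its class, a hydrogen-hydrogen bond forms, a carbon-hydrogen bond breaks, a hydrogen-oxygen bond breaks and a carbon-oxygen single bond becomes a double bond; the members are steps that start from one molecule, all from two public data sets and recomputed here. For the class it counts which bonds change and which of them share an atom, nothing else in the molecule; no member has more than 9 non-hydrogen atoms.

The reactant, `CN(C)C(N)[CH:8](O)[OH:3]`, is a neutral open-chain molecule with two hydroxyl groups on one carbon. That carbon is C8. It carries four substituents: the hydrogen H8, the oxygen O3, a second hydroxyl group, and a neighbouring carbon. This neighbouring carbon bears a primary amino group, a dimethylamino group and one hydrogen. O3 is bonded to two atoms, C8 and H3, and each of the hydrogens H3 and H8 has a single bond to its heavy atom.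

In the step, the C8-H8 bond breaks and the O3-H3 bond breaks. The two hydrogens are joined by the new H3-H8 bond, and C8-O3 rises to a double bond. The products are `CN(C)C(N)[C:8](=[O:3])O` and `[H][H]`, the second being dihydrogen. New in the first product is a carboxylic acid group: C8 now bears a carbonyl oxygen, O3, and the remaining hydroxyl group, and it has no hydrogen.

The two barriers are taken from the minimum at the reactant end of the path; one level serves throughout, B3LYP-D3(BJ)/def2-SVP, for geometries and harmonic frequencies too; free energies are for an ideal gas at 1 atm, 298.15 K; in this class one molecule passes through the saddle point. The Gibbs free energy of activation is the electronic barrier plus the changes in zero-point energy and thermal enthalpy, plus the entropy term, which is minus the temperature times the change in entropy. In electronic energy the barrier is 74.0 kcal/mol, in free energy 67.0 kcal/mol: this step's correction comes to -7.0 kcal/mol. -0.4 kcal/mol is the entropy term by itself: translation and nearly all rotation of the single molecule carry through to the saddle point unchanged. Four in five of 102 counted steps of the class show a correction from -6.9 kcal/mol to -5.4 kcal/mol, median -5.9 kcal/mol; this step's correction lies under that range. For a further step of the class: its electronic barrier less 5.9 kcal/mol, margin 1.0 kcal/mol: enough in at least four of five counted steps. 74.0 kcal/mol less 5.9 kcal/mol leaves 68.1 kcal/mol; computed: 67.0 kcal/mol; the gap, 1.1 kcal/mol, lies outside the margin.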